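One ring, two new bonds, one saddle point: the forecaster pictured that on seeing the two structures. I want to follow that line before I look at anything computed.

What do I have? Partner A is `C=CC[N+:4](=[CH2:9])[O-:5]`, which bears N4, O5 and C9, and partner B is `C/[CH:2]=[CH:7]/[N+](=O)[O-]`, which bears C2 and C7. The full reaction is `C=CC[N+:4](=[CH2:9])[O-:5].C/[CH:2]=[CH:7]/[N+](=O)[O-]>>C=CC[N:4]1[CH2:9][C@H:2](C)[C@@H:7]([N+](=O)[O-])[O:5]1`. I read the drawing. C9 is a methylene carbon doubly bonded to N4. O5 sits on N4 and carries the formal negative charge. N4 also carries the allyl group. On the other molecule, C2 bears a methyl group and C7 bears the nitro group. C9-C2 forms. O5-C7 forms. The product is a five-membered ring, and its atoms are N4, C9, C2, C7 and O5.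

Now the forecast. The forecaster reasoned that the nitro group would leave the alkene short of electrons. It reasoned that electron density should flow from the three-atom unit into the alkene. The forecaster thought the two new bonds would not develop evenly in such a case. It expected C9 to be the end that reaches out, and it expected C2 to be the carbon that accepts best through the conjugated nitro group. The methyl group on C2 was thought to slow that approach only slightly. So the carbon-carbon contact should be the tighter one at the saddle point. The forecaster argued that charge building up on C7 would be steadied by the nitro group, so that the oxygen would not need to arrive soon. The oxygen-carbon distance should then still be long.

On position, the forecaster reasoned that two sigma bonds made from one pi bond and a dipole should release much energy. It concluded that the saddle point should come early.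

On height, the forecaster thought an activated alkene should react readily. It also thought the starting complex would already carry some stabilisation.

That is the forecast. I commit to it and move to the calculation.

Geometry comes up front. The reacting atoms form a ring of five at the saddle point, in the endo arrangement. The optimised saddle point has C9-C2 at 2.04 Å at the transition state. On that carbon-carbon distance, the forecast of 2.12 Å for C9-C2 came out 0.08 Å too long, which counts as a hit. Next I check the oxygen end, where I find O5-C7 at 2.20 Å. The forecast of 2.42 Å for O5-C7 came out 0.22 Å too long.

For scale I note the finished ring, which shows C9-C2 at 1.54 Å at the product end of the path and O5-C7 at 1.38 Å.

How far along is each bond? I need a convention here: the charges are IAO charges and the bond orders are of Wiberg's kind, in the IAO basis, at B3LYP-D3(BJ)/def2-SVP. With that settled, C9-C2 has made 49% of its change in bond order at the transition state, and O5-C7 has made 28% of its change in bond order. I also want one figure for both, and on average the two forming bonds stand at 39% of their change in bond order. As for where the saddle point sits on the path, the blind forecast that the transition state would be early holds: this is an early transition state.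

What does the vibration say? The saddle point carries a single imaginary frequency of 416i cm-1. Within that motion, C9-C2 makes up 81% of the stretching of the two forming bonds in the imaginary mode.

Which way does charge move? In the computed structure, partner A has given up 0.12 e of charge at the transition state.

Now the energies. I fix the convention once: barriers are counted from the complex of the two partners; unless something else is named they are given in electronic energy, in the gas phase, at ωB97M-V/def2-TZVP//B3LYP-D3(BJ)/def2-SVP. The end points of the path are separated by a -30.0 kcal/mol reaction energy in electronic energy between the minima at the two ends of the path at ωB97M-V/def2-TZVP//B3LYP-D3(BJ)/def2-SVP in the gas phase.

Only the height is left. How high is the climb? The calculation gives a barrier in electronic energy above the complex of the two partners at ωB97M-V/def2-TZVP//B3LYP-D3(BJ)/def2-SVP in the gas phase that comes to 16.9 kcal/mol. Set against this number, the blind forecast of 12.5 kcal/mol for the barrier in electronic energy above the complex of the two partners at ωB97M-V/def2-TZVP//B3LYP-D3(BJ)/def2-SVP in the gas phase came out 4.4 kcal/mol too low.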